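What happens when these two ketenes meet, and how high is the barrier to it?

Let us begin with what the drawings give us. One molecule is `CC(C)[C:1](C)=[C:3]=O`. Its C1 carries a methyl group and an isopropyl group and holds a double bond to C3, and C3 in turn holds a double bond to its oxygen. The other molecule is `CC(F)=[C:4]=[O:9]`. Here C4 is the central carbon: it holds a double bond to O9 on one side, and on the other a double bond to a carbon that bears a methyl group and a fluorine atom. So both are ketenes, each a carbon-carbon double bond running straight into a carbon-oxygen double bond. The two alkyl groups sit directly on a reacting atom, and the fluorine sits one atom away from C4.

Now look at what comes out: `C/C(F)=[C:4]1/[C@:1](C)(C(C)C)[C:3](=O)[O:9]1`. Read the ring atom by atom. C4 is bonded to C1, C1 to C3, C3 to O9, and O9 back to C4, so the ring has four members, three carbons and one oxygen. The product is a lactone: C3 keeps its own oxygen as a carbonyl oxygen and has O9 as its ring oxygen. C1 ends up with four different groups, namely the methyl group, the isopropyl group, C3 and C4. The carbon with the fluorine keeps its methyl group and its double bond to C4, and that double bond stands outside the ring.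

Notice which ends are joined. C1, the substituted carbon of one molecule, goes to C4, the central carbon of the other. C3 goes to O9. C1-C4 forms, and C3-O9 forms and closes the ring. C1-C3 drops to a single bond, and C4-O9 drops to a single bond. Every atom of both molecules is still there in the product.

The height of the barrier takes a calculation.

Energies are electronic, at B3LYP-D3(BJ)/def2-SVP; the barrier is counted from the complex of the two partners; each number in a solvent rests on single points at the gas-phase geometries and is set against the gas phase; 0.5 kcal/mol or less counts as about the same. The calculation finds a barrier of 9.2 kcal/mol in the gas phase. Acetonitrile lowers the barrier by 5.0 kcal/mol in the conductor-like model and lowers it by 4.6 kcal/mol in SMD. Toluene lowers the barrier by 2.7 kcal/mol in the conductor-like model and lowers it by 1.9 kcal/mol in SMD. Acetonitrile leaves the barrier 2.3 kcal/mol below where toluene leaves it, both in the conductor-like model. Charges are IAO charges. The labelled atoms are C1, C3, C4 and O9 as drawn, and at them C1-C4 forms, C3-O9 forms, C1-C3 drops to a single bond and C4-O9 drops to a single bond. At the transition state the labelled atoms bear 0.12 e more charge, signs aside, than at the reactant end of the path. In every 100 of the 2,962 steps computed alike whose labelled atoms bear over 0.10 e more charge, signs aside, at the transition state, acetonitrile in the conductor-like model lowers the barrier in 71, raises it in 9 and leaves it about the same in 20: this step belongs to the 71 with the lower barrier; in SMD acetonitrile lowers this step's barrier.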